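Three bonds are at stake in `C[N:7]1[C:8](=O)C[C:2](O)=[CH:9]1>>C[N:7]1[CH:9]2[C:8](=O)C[C:2]21O`: C8-C9 and N7-C2 form, and N7-C8 breaks. C2-C9 drops to a single bond in the same step. Read the starting ring round: N7, C8, a methylene carbon, C2 and C9, five atoms in all. N7 carries a methyl group, C8 a carbonyl oxygen, C2 a hydroxyl group and C9 one hydrogen, and all of these stay put. N7-C8 is the amide bond of the ring. The product has two rings that share C2 and C9: a three-membered ring of N7, C2 and C9, and a four-membered ring of C2, C9, C8 and the methylene carbon. Both ends of the old double bond get a new partner in one step.

Does the nitrogen reach C2 while it still holds on to C8? Do the two new bonds grow at the same pace? Where between the two structures does the transition state stand, how high is it, and where does the step end?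

The saddle point in the calculation has a single imaginary frequency of 375i cm-1, and the reacting atoms form a ring of four atoms there. The optimised structure there has C8-C9 at 1.90 Å and N7-C2 at 1.51 Å and N7-C8 at 1.59 Å at the transition state. The amide bond starts out with N7-C8 at 1.38 Å at the reactant end of the path. The two new bonds finish with C8-C9 at 1.51 Å at the product end of the path and N7-C2 at 1.44 Å. What does the motion through the saddle point consist of? Of the stretching of the three forming and breaking bonds in the imaginary mode, C8-C9 makes up 83%, and of the stretching of the three forming and breaking bonds in the imaginary mode, N7-C8 makes up 17%.

Lengths give one view of the structure. Charges are IAO charges and bond orders are Wiberg bond orders in the IAO basis, at B3LYP-D3(BJ)/def2-SVP. How far has each bond come? N7-C2 stands at 84% of its change in bond order at the transition state, and C8-C9 stands at 48% of its change in bond order. N7-C8 stands at 43% of its change in bond order. Set side by side, at the transition state, N7-C2 is further along than C8-C9, and at the transition state, C8-C9 and N7-C8 are about equally far along. For the whole structure, the three forming and breaking bonds have made 58% of their change in bond order on average at the transition state, and this is a central transition state. The old double bond itself shows a C2-C9 bond order of 1.00 at the transition state.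

Is charge shared out evenly between the two ends of that bond? C2 carries 0.18 e on C2 at the reactant end of the path and 0.30 e on C2 at the transition state. C9 carries -0.17 e on C9 at the reactant end of the path and -0.33 e on C9 at the transition state.

Now the cost of all this. Barriers are counted from the minimum at the reactant end of the path; unless something else is named they are given in electronic energy, in the gas phase, at ωB97M-V/def2-TZVP//B3LYP-D3(BJ)/def2-SVP. The calculation gives a 97.8 kcal/mol barrier in electronic energy above the minimum at the reactant end of the path at ωB97M-V/def2-TZVP//B3LYP-D3(BJ)/def2-SVP in the gas phase for this step. For the end of the step, the computed value is a 51.4 kcal/mol reaction energy in electronic energy between the minima at the two ends of the path at ωB97M-V/def2-TZVP//B3LYP-D3(BJ)/def2-SVP in the gas phase.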